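`O=[C:6]1[CH2:7][C@@:1](c2cccc(Cl)c2)(C(F)(F)F)[O:5]1`

The bonds at issue are C7-C1, O5-C6, C7-C6 and C1-O5, and the labels on the drawn reaction place each of them: `O=[C:6]1[CH2:7][C@@:1](c2cccc(Cl)c2)(C(F)(F)F)[O:5]1>>O=[C:6]=[CH2:7].FC(F)(F)[C:1](c1cccc(Cl)c1)=[O:5]`. The step drawn here, read from left to right, is a [2+2] cycloreversion of a beta-lactone to a ketene and a carbonyl compound.

The reactant, `O=[C:6]1[CH2:7][C@@:1](c2cccc(Cl)c2)(C(F)(F)F)[O:5]1`, contains a four-membered lactone ring. Going round that ring from the carbonyl carbon, the atoms are C6, C7, C1 and O5, and the bonds named above are exactly the bonds of the ring. C6 carries the exocyclic carbonyl oxygen and is joined to C7 and to the ring oxygen O5. C7 is a methylene carbon with two hydrogens, and it stands between C6 and C1. C1 carries no hydrogen. Its four neighbours are O5, C7, the carbon of a trifluoromethyl group and a carbon of a chlorophenyl ring, whose chlorine stands meta to the bond to C1. C1 is also the one stereocentre of the reactant.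

Two bonds break, C7-C1 and O5-C6. C7-C1 joins the methylene carbon to the carbon that bears the trifluoromethyl and aryl groups, while O5-C6 joins the ring oxygen to the carbonyl carbon. These two bonds stand opposite each other in the ring, so the ring parts into a fragment holding C7 and C6 and a fragment holding C1 and O5. One molecule goes to two, and no bond forms between atoms that were unbonded in the reactant.

In the fragment holding C7 and C6, C7-C6 rises to a double bond. The carbonyl oxygen stays on C6, and the product is the unsubstituted ketene, `[CH2:7]=[C:6]=O`, with its two hydrogens on C7. In the fragment holding C1 and O5, C1-O5 rises to a double bond. The product is a ketone, `[O:5]=[C:1](c1cccc(Cl)c1)C(F)(F)F`, in which C1 is the carbonyl carbon and keeps the trifluoromethyl group and the chlorophenyl ring. Every substituent of the ring apart from the two hydrogens and the carbonyl oxygen on C6 therefore leaves with C1, and C1 ends with three neighbours as a carbon that is a stereocentre in the reactant alone.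

Counted from the minimum at the reactant end of the path, the energies are electronic, at B3LYP-D3(BJ)/def2-SVP in the gas phase; how far a bond has come is measured by the share made of its change in Wiberg bond order from end to end of the path. The step has a barrier of 53.0 kcal/mol and a reaction energy of +25.2 kcal/mol. At the saddle point C7-C1 measures 2.17 Å (bond order 0.37) and O5-C6 measures 1.87 Å (bond order 0.37). On the mean the two breaking bonds have come 63% of their way at the saddle point; the 143 steps of its class computed alike show a median of 62%, eight of ten between 55% and 68%: this step lies inside that span. Cut in two at their median reaction energy, +25.4 kcal/mol, these steps part so: the less uphill half has its saddle points at a median of 57%, the other half at 65%: in this class the bonds have come less far at the saddle points of the less uphill steps; this step is of the less uphill half. Its class beside two others computed alike, in the order of their median reaction energies; each gives that median and the median of how far the bonds have come at the saddle points: 410 steps of the kind a 1,3-dipolar cycloaddition of a nitrile sulfide to an alkene: -33.6 kcal/mol, 27%; 54 steps of the kind a ring closure of an alpha-diazoimine to a 1,2,3-triazole: -22.4 kcal/mol, 20%; this step's own class, 143 steps: +25.4 kcal/mol, 62%. At the more reliable ωB97M-V/def2-TZVP the median reaction energy for the 1,3-dipolar cycloaddition of a nitrile sulfide to an alkene would be about -44 kcal/mol in place of -33.6 kcal/mol.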